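What the forecaster could see were the two drawn molecules, the product, the list of bonds that change, and the method to be used; what it could not see was any energy, any length or any bond order from the calculation. The labelled reaction is `Cc1ccc([N:8]=[N+:2]=[N-:7])cc1.C[C:4]1=[CH:3]C1>>Cc1ccc([N:8]2[N:2]=[N:7][C@H:3]3C[C@@:4]23C)cc1`. For the naming of the two molecules, partner A is `Cc1ccc([N:8]=[N+:2]=[N-:7])cc1`, which bears N2, N7 and N8, and partner B is `C[C:4]1=[CH:3]C1`, which bears C3 and C4. Read off the drawings, partner A carries a chain of three nitrogen atoms attached through N8 to a ring that bears a methyl group, and N7 is the free end of that chain. Partner B is a ring of three carbon atoms in which C4 bears a methyl group and C3 bears a hydrogen atom. In the product N8-C4 forms and N7-C3 forms, so a new ring of five atoms is closed onto the small carbon ring.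

The forecaster reasoned that the small ring of partner B would be the deciding feature. It reasoned that this ring should be relieved as C3 and C4 become tetrahedral, so that the electronic climb would be low for an addition of this kind. The forecaster expected, against that, a price in free energy for bringing two separate molecules into one. From these two considerations it guessed a barrier of middling height. On the two new bonds, the forecaster mistook N7 for the more nucleophilic end of the chain, which in an azide is the substituted nitrogen N8, and thought that C3 would be the more open carbon. It reasoned that the methyl group on C4 should hold back the bond to N8, so that N8-C4 would be the longer of the two contacts at the saddle point. The forecaster argued that a reaction expected to release so much energy should have a transition state close to the starting molecules.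

The geometry comes first. The optimised saddle point has the reacting atoms in a ring of five, and in it one finds N8-C4 measuring 2.31 Å at the transition state. On this contact, the forecast of 2.40 Å for N8-C4 was 0.09 Å too long, which counts as a hit. The other new bond appears with N7-C3 measuring 2.19 Å. The forecast of 2.15 Å for N7-C3 was 0.04 Å too short, which counts as a hit. Both bonds end at ordinary values, with N8-C4 measuring 1.44 Å at the product end of the path and N7-C3 measuring 1.44 Å. The saddle point carries a single imaginary frequency of 384i cm-1, and the path runs in one stage.

For the energies a convention is needed: the level is PBE0-D3(BJ)/def2-TZVP//B3LYP-D3(BJ)/def2-SVP in the gas phase and the energies are given in free energy (harmonic, 1 atm), unless something else is named; a barrier is counted from the separated molecules. A split of the electronic climb is available: the 16.0 kcal/mol of electronic energy to distort partner A, the 6.5 kcal/mol of electronic energy to distort partner B and the electronic interaction energy of -13.1 kcal/mol between them add up to the barrier of 9.4 kcal/mol in electronic energy above the separated molecules at B3LYP-D3(BJ)/def2-SVP in the gas phase. Two continuum media were also tried. In one, going from the gas phase to a conductor-like polarizable continuum model of toluene at B3LYP-D3(BJ)/def2-SVP, in electronic energy, moves the barrier, counted from the separated molecules, by 0.5 kcal/mol, which counts as about the same. In the other, going from the gas phase to a conductor-like polarizable continuum model of acetonitrile at B3LYP-D3(BJ)/def2-SVP, in electronic energy, moves the barrier, counted from the separated molecules, by 0.8 kcal/mol, which counts as about the same. The overall change is a reaction energy of -35.3 kcal/mol in free energy (harmonic, 1 atm) between the separate, relaxed molecules of the two sides at PBE0-D3(BJ)/def2-TZVP//B3LYP-D3(BJ)/def2-SVP in the gas phase. The choice of functional and basis set can be followed across five levels: the barrier in free energy (harmonic, 1 atm) above the separated molecules in the gas phase, always with the saddle point and the minima on both sides as optimised at B3LYP-D3(BJ)/def2-SVP, comes to 22.6 kcal/mol at B3LYP-D3(BJ)/def2-SVP, 25.8 kcal/mol at B3LYP-D3(BJ)/def2-TZVP, 28.4 kcal/mol at ωB97M-V/def2-TZVP, 30.1 kcal/mol at ωB97X-D/def2-TZVP and 25.7 kcal/mol at PBE0-D3(BJ)/def2-TZVP. Regarding the height of the climb, the blind forecast of 21.0 kcal/mol for the barrier in free energy (harmonic, 1 atm) above the separated molecules at PBE0-D3(BJ)/def2-TZVP//B3LYP-D3(BJ)/def2-SVP in the gas phase was 4.7 kcal/mol too low.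

There remains the question of how far the bonding has changed at the saddle point. As a convention, the charges are IAO charges and the bond orders are of Wiberg's kind, in the IAO basis, at B3LYP-D3(BJ)/def2-SVP. Within the nitrogen chain the computed values are a bond order of 1.41 for N8-N2 at the transition state and a bond order of 2.14 for N2-N7, and the carbon pair of partner B shows a bond order of 1.58 for C4-C3. For the new bonds, the two forming bonds have made 25% of their change in bond order on average. As to where the saddle point lies along the path, the blind forecast that the transition state would be early holds: this is an early transition state.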